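`C[C:5](C)([C:3]#N)/[CH:4]=[N:8]/O`

Two methyl groups and a cyano group sit on C5 in `C[C:5](C)([C:3]#N)/[CH:4]=[N:8]/O`, and next to C5 stands C4, a carbon with one hydrogen, joined by a double bond to N8, which carries a hydroxyl group and completes an oxime. The product as drawn is `C[C:5](C)=[CH:4][N:8](O)[C:3]#N`. This step is classed by the bonds that change in it: a carbon-nitrogen bond forms, a carbon-carbon bond breaks, a carbon-carbon single bond becomes a double bond and a carbon-nitrogen double bond becomes a single bond; the other members are steps that start from one molecule, taken from a public data set and computed anew, that share this pattern. The class takes in which changing bonds share an atom and leaves out all else in a structure; in size the members go up to 10 non-hydrogen atoms. C5 has four carbon neighbours: the two methyl carbons, the cyano carbon C3 and C4. N8 has two neighbours, C4 and the hydroxyl oxygen. C5 and N8 are both bonded to C4. C5-C3 breaks and N8-C3 forms, and the cyano group ends up on N8. In the same step, C5-C4 rises to a double bond and C4-N8 drops to a single bond. At the saddle point, C3, C5, C4 and N8 form a ring of four atoms. The product is an isomer of the reactant, with a new carbon-carbon double bond between C5 and C4: C5 now bears the two methyl groups and C4, and N8 bears three groups, namely C4, the hydroxyl group and the cyano group. Measured from the minimum at the reactant end of the path, the two barriers share one level, B3LYP-D3(BJ)/def2-SVP in the gas phase, which also gave geometries and harmonic frequencies; in this class one molecule passes through the saddle point. The energy that vibrations keep at absolute zero, the zero-point energy, differs between starting point and saddle point: that difference is added to the electronic barrier. A correction of -1.8 kcal/mol leads from this step's barrier of 71.0 kcal/mol in electronic energy to 69.2 kcal/mol with zero-point energy. 281 steps counted for the class: a median correction of -2.1 kcal/mol, four in five between -3.2 kcal/mol and -1.4 kcal/mol; this step's correction lies inside that range. An estimate for a further step of the class: its electronic barrier with 2.1 kcal/mol taken off, give or take 1.1 kcal/mol; at least four counted steps in five bear that out. Checked on this step itself: 68.9 kcal/mol from the rule, 69.2 kcal/mol from the calculation, a distance of 0.3 kcal/mol, inside the margin.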